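`CC[N:6]=[N+:2]=[N-:3].c1coc(C[C:7]#[CH:5])n1>>CC[n:6]1[n:2][n:3][cH:5][c:7]1Cc1ncco1`

`CC[N:6]=[N+:2]=[N-:3].CC(=O)OCC[C:7]#[CH:5]>>CC[n:6]1[n:2][n:3][cH:5][c:7]1CCOC(C)=O`

The two reactions shown share their class: either one, taken from left to right as drawn, is a 1,3-dipolar cycloaddition of an azide to an alkyne.

Same in both: the left-hand side starts from one azide, an ethyl group on N6, with N6, N2 and N3 in a chain, plus charge on N2, minus charge on N3. Its partner is in both cases a terminal alkyne: C7 triple-bonded to C5, hydrogen on C5, a methylene on C7. The right-hand side is a single molecule each time, a triazole: a ring of five atoms, N6, N2, N3, C5 and C7, with the ethyl group on N6, the hydrogen on C5 and the methylene on C7. New on the right: the N6-C7 bond and the N3-C5 bond. As drawn, no bond breaks; atoms joined on the left stay joined. Gone are the triple bond between C7 and C5, now a ring bond, and the charges on N2 and N3. One group differs. The oxazol-2-yl member has an oxazol-2-yl ring on that methylene, attached through the ring carbon between oxygen and nitrogen. The acetoxymethyl member has an acetoxymethyl group there, a second methylene carrying the ester oxygen. On both sides of both reactions the group stands one methylene away from C7, on no atom whose bonds change.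

Only the level changes; the reaction energies stay electronic and in the gas phase; either member's reaction energy is a difference between the separate, relaxed molecules of the two sides: right-hand side less left-hand side; which member has the lower, that is the more negative, reaction energy is said only for differences above 1.0 kcal/mol; the same structures, those optimised at B3LYP-D3(BJ)/def2-SVP, are used at both levels.

At M06-2X/def2-TZVP the reaction energy of the oxazol-2-yl member is -74.8 kcal/mol and that of the acetoxymethyl member -73.5 kcal/mol; the oxazol-2-yl member's reaction energy is the lower of the two, by 1.3 kcal/mol.

For the reaction energy at ωB97M-V/def2-TZVP the calculation returns -78.1 kcal/mol for the oxazol-2-yl member and -76.9 kcal/mol for the acetoxymethyl member: a difference of 1.2 kcal/mol, and the oxazol-2-yl member lies lower.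

Run the acetoxymethyl member's reaction forwards and the oxazol-2-yl member's backwards, on paper: the energy of that exchange is the acetoxymethyl member's reaction energy less the oxazol-2-yl member's.

Putting ωB97M-V/def2-TZVP in place of M06-2X/def2-TZVP shifts the oxazol-2-yl member's reaction energy by -3.3 kcal/mol and the acetoxymethyl member's by -3.4 kcal/mol; the difference reads +1.3 kcal/mol at M06-2X/def2-TZVP and +1.2 kcal/mol at ωB97M-V/def2-TZVP and so changes by 0.1 kcal/mol.

In this class, where 420 pairs of 327 reactions are counted, a reaction energy shifts by 3.4 kcal/mol in the median, a difference by 0.2 kcal/mol (sizes only); eight in ten differences change by 0.4 kcal/mol at most; a lower member is named at M06-2X/def2-TZVP in 291 pairs; at ωB97M-V/def2-TZVP that member stays lower in 268, gives way in none, and the call is too close in 23; this pair is part of that count.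

If a further pair from the class is to be judged, no correction is applied: the difference at M06-2X/def2-TZVP is taken over at ωB97M-V/def2-TZVP, and eight times out of ten that misses by 0.4 kcal/mol or less; of the 291 ranked pairs the ranking survives in 268; for a single reaction energy the median shift is 3.4 kcal/mol, two times the difference's 0.2 kcal/mol or more; the 0.4 kcal/mol reflects how the differences scatter, not how accurate either level is.

The rule, applied to this pair, misses by 0.1 kcal/mol, within the 0.4 kcal/mol allowed; the oxazol-2-yl member stays the lower member, at M06-2X/def2-TZVP and at ωB97M-V/def2-TZVP.

How often such an estimate holds was counted on some computed cases of the class; for further cases it may hold less often.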